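A: Here is the step as drawn: `O=[C:3]=[CH:5]/[CH:4]=[C:2](/c1cccnc1)[CH:9]=[CH2:8]>>O=[C:3]1[CH2:8][CH:9]=[C:2](c2cccnc2)[CH:4]=[CH:5]1`. Start at the ends of the chain. C3 is the ketene carbon, double-bonded to oxygen and to C5. C2 carries the pyridine ring and also the vinyl group, made of C9 and C8, with C8 as a methylene end.

B: And between those two ends?

A: C5 and C4 each carry one hydrogen and form the link from C3 to C2.

B: What has to change to reach the product as drawn?

A: C3-C8 forms, and it is the one new bond. C5-C4 rises to a double bond, and C2-C9 rises to a double bond. C3-C5 drops to a single bond, C4-C2 drops to a single bond, and C9-C8 drops to a single bond. The oxygen stays on C3, now as a ring ketone, and the pyridine ring stands on C2 on both sides. As drawn, from left to right, this step is a six-electron ring closure of a dienylketene to a cyclohexa-2,4-dienone.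

B: Then the questions. How high is the barrier? Does that number move with the level of theory? Does it move with a solvent?

A: Take them in turn. Barriers are counted from the minimum at the reactant end of the path; unless something else is named they are given in electronic energy, in the gas phase, at ωB97M-V/def2-TZVP//B3LYP-D3(BJ)/def2-SVP. In the calculation the step has a 10.8 kcal/mol barrier in electronic energy above the minimum at the reactant end of the path at ωB97M-V/def2-TZVP//B3LYP-D3(BJ)/def2-SVP in the gas phase.

B: That is one number for one saddle point. What comes out at other levels?

A: In the calculation, keeping the structures of the saddle point and of the minima on both sides as B3LYP-D3(BJ)/def2-SVP gave them, the barrier in electronic energy above the minimum at the reactant end of the path in the gas phase is 6.9 kcal/mol at B3LYP-D3(BJ)/def2-SVP, 7.1 kcal/mol at B3LYP/6-31G(d), 10.8 kcal/mol at M06-2X/6-311+G(d,p), 10.8 kcal/mol at ωB97X-D/6-311+G(d,p) and 10.8 kcal/mol at ωB97M-V/def2-TZVP.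

B: And each of them against the level that produced the geometries?

A: Taking them one at a time, set against B3LYP-D3(BJ)/def2-SVP, B3LYP/6-31G(d)//B3LYP-D3(BJ)/def2-SVP moves the barrier, counted from the minimum at the reactant end of the path, by 0.2 kcal/mol, which counts as about the same, both in electronic energy in the gas phase. Next, set against B3LYP-D3(BJ)/def2-SVP, M06-2X/6-311+G(d,p)//B3LYP-D3(BJ)/def2-SVP raises the barrier, counted from the minimum at the reactant end of the path, by 3.8 kcal/mol, both in electronic energy in the gas phase. Then, set against B3LYP-D3(BJ)/def2-SVP, ωB97X-D/6-311+G(d,p)//B3LYP-D3(BJ)/def2-SVP raises the barrier, counted from the minimum at the reactant end of the path, by 3.8 kcal/mol, both in electronic energy in the gas phase.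

B: Now the medium. What is there to go through?

A: Two solvents, each in two continuum models. Going from the gas phase to a conductor-like polarizable continuum model of acetonitrile at B3LYP-D3(BJ)/def2-SVP, in electronic energy, moves the barrier, counted from the minimum at the reactant end of the path, by 0.5 kcal/mol, which counts as about the same.

B: And the other model of that solvent?

A: Going from the gas phase to the SMD (solvation model based on density) continuum model of acetonitrile at B3LYP-D3(BJ)/def2-SVP, in electronic energy, moves the barrier, counted from the minimum at the reactant end of the path, by 0.8 kcal/mol, which counts as about the same.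

B: The second solvent?

A: Going from the gas phase to a conductor-like polarizable continuum model of toluene at B3LYP-D3(BJ)/def2-SVP, in electronic energy, moves the barrier, counted from the minimum at the reactant end of the path, by 0.3 kcal/mol, which counts as about the same.

B: And its other model?

A: Going from the gas phase to the SMD (solvation model based on density) continuum model of toluene at B3LYP-D3(BJ)/def2-SVP, in electronic energy, moves the barrier, counted from the minimum at the reactant end of the path, by 0.5 kcal/mol, which counts as about the same.

B: Where does the step lead?

A: The step has a reaction energy of -27.9 kcal/mol in electronic energy between the minima at the two ends of the path at B3LYP-D3(BJ)/def2-SVP in the gas phase. The same step has a reaction energy of -28.6 kcal/mol in electronic energy between the minima at the two ends of the path at ωB97M-V/def2-TZVP//B3LYP-D3(BJ)/def2-SVP in the gas phase.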